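`CCO[CH2:9][C:7][N:3](C)C`

Take the reactant as drawn and read it group by group. C7 carries no hydrogen, and its two neighbours are N3 and C9. N3 bears two methyl groups. C9, the next carbon along, bears an ethoxy group through its oxygen, plus two hydrogens, and one of those is H9. Notice the two heteroatoms: the oxygen stands on the carbon that gives up H9, the nitrogen on the carbon that receives it. What do you get on the other side? Here is the whole reaction as drawn: `CCO[CH2:9][C:7][N:3](C)C>>CCO/[CH:9]=[CH:7]/[N:3](C)C`. The step drawn here, read from left to right, is a 1,2-shift of hydrogen in a singlet carbene.

Which hydrogen travels? H9 does, from C9 to C7. Count the bonds at H9: one in the reactant, to C9, and one in the product, to C7. Compare the two sides and you can list what must change: H9-C9 breaks, H9-C7 forms, and C9-C7 rises to a double bond. C7 keeps N3 as its neighbour in both drawings, C9 keeps the ethoxy group, and each of the two carbons ends up with one hydrogen. The ethyl group and the two methyl groups are drawn alike on both sides.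

Now you need two conventions for the numbers. Unless something else is named, an energy here is an electronic energy at B3LYP-D3(BJ)/def2-SVP in the gas phase, and a barrier is counted from the minimum at the reactant end of the path. The bond orders are of Wiberg's kind, in the IAO basis.

Keep your eye on H9 and on its two carbons, C9 and C7. At 1% of the stretch of the path in which the bonds change the electronic energy at B3LYP-D3(BJ)/def2-SVP in the gas phase is 6.5 kcal/mol above the minimum at the reactant end of the path, with H9-C7 at 1.85 Å (bond order 0.06), H9-C9 at 1.14 Å (0.85). Where does the transition state lie? The transition state lies at 54% of the stretch of the path in which the bonds change. How high is it? In the calculation the climb comes out as a 25.3 kcal/mol barrier in electronic energy above the minimum at the reactant end of the path at B3LYP-D3(BJ)/def2-SVP in the gas phase, and right beside it stands a 27.7 kcal/mol barrier in electronic energy above the minimum at the reactant end of the path at ωB97M-V/def2-TZVP//B3LYP-D3(BJ)/def2-SVP in the gas phase. And judged by the bonds themselves, what kind of transition state do you have here? Judged by how far the bond changes have come at the transition state, 52% on average (under 40% early, over 60% late), the transition state is central; the per cent of the stretch says where it lies on the way, which is another measure. Across the whole profile, the path has a single stage.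

Now walk on along the path and return to the two bonds at H9. Where do H9-C7 and H9-C9 stand now? At 72% of the stretch of the path in which the bonds change the electronic energy at B3LYP-D3(BJ)/def2-SVP in the gas phase is 19.6 kcal/mol above the minimum at the reactant end of the path, with H9-C7 at 1.21 Å (bond order 0.71), H9-C9 at 1.57 Å (0.20). At 72% of that stretch the path is not yet at its end: the energy there lies 53.9 kcal/mol above the minimum at the product end of the path. The calculation assigns the step a reaction energy in electronic energy between the minima at the two ends of the path at B3LYP-D3(BJ)/def2-SVP in the gas phase that comes to -34.3 kcal/mol.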